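The groups on the reacting atoms come straight off the drawing: `CC(=O)OCc1cc[c:7](-[c:5]2[n:9][o:3][c:2](=O)[o:6]2)cn1>>CC(=O)OCc1cc[c:7]([N:9]=[C:5]=[O:6])cn1.O=[C:2]=[O:3]`. C7 is a carbon of the pyridine ring, with one ring carbon between it and the pyridine nitrogen, and it carries C5 of a five-membered ring. That ring runs C5, N9, O3, C2, O6 and back to C5. C5 has a double bond to N9 and a single bond to O6. N9 and O3 are joined by a single bond. C2 carries a carbonyl oxygen and sits between O3 and O6. Across the pyridine ring from C7 stands a methylene carrying the acetate ester, a group that touches none of the reacting atoms.

On the right of the arrow, C7 is bonded to N9, and C5 sits between N9 and O6 in the isocyanate. C2 leaves with O3 and its carbonyl oxygen as carbon dioxide. So C7-N9 forms, while C7-C5, N9-O3 and C2-O6 break. C5-O6 and O3-C2 each rise to a double bond.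

As drawn, from left to right, this step is a loss of carbon dioxide from a dioxazolone to an isocyanate (the Lossen type).

From the structures the forecaster pictured the pyridyl group migrating to nitrogen as carbon dioxide departs. It reasoned that a pyridine ring with its nitrogen meta to the migrating carbon would push only weakly. It thought the remote ester would do little. The forecaster concluded that the barrier should be governed mainly by the cost of stretching the nitrogen-oxygen bond and the ring carbon-oxygen bond during the migration. The forecaster expected a strongly downhill step. It reasoned that breaking a weak nitrogen-oxygen bond, a ring carbon-oxygen bond and an aryl-carbon bond should release energy once strong double bonds and an aryl-nitrogen bond form.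

Now for the energies. How high is the saddle point? What follows is electronic energy at ωB97M-V/def2-TZVP on geometries from B3LYP-D3(BJ)/def2-SVP in the gas phase wherever nothing else is named, with each barrier counted from the reactant at its lowest located minimum. The step needs a barrier in electronic energy above the reactant at its lowest located minimum at ωB97M-V/def2-TZVP//B3LYP-D3(BJ)/def2-SVP in the gas phase that comes to 44.7 kcal/mol. The blind forecast of 33.0 kcal/mol for the barrier in electronic energy above the reactant at its lowest located minimum at ωB97M-V/def2-TZVP//B3LYP-D3(BJ)/def2-SVP in the gas phase came out 11.7 kcal/mol too low.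

Next question: what does the method do to that number on identical structures? Keeping the structures of the saddle point and of the minima on both sides as B3LYP-D3(BJ)/def2-SVP gave them, the barrier in electronic energy above the reactant at its lowest located minimum in the gas phase is 42.1 kcal/mol at B3LYP-D3(BJ)/def2-SVP, 41.4 kcal/mol at B3LYP/6-31G(d), 37.7 kcal/mol at B3LYP-D3(BJ)/def2-TZVP, 49.5 kcal/mol at PBE0-D3(BJ)/def2-SVP and 44.7 kcal/mol at ωB97M-V/def2-TZVP.

Now the shifts, one by one. Going from B3LYP-D3(BJ)/def2-SVP to B3LYP-D3(BJ)/def2-TZVP//B3LYP-D3(BJ)/def2-SVP, in electronic energy in the gas phase, lowers the barrier, counted from the reactant at its lowest located minimum, by 4.4 kcal/mol. Next, going from B3LYP-D3(BJ)/def2-SVP to PBE0-D3(BJ)/def2-SVP//B3LYP-D3(BJ)/def2-SVP, in electronic energy in the gas phase, raises the barrier, counted from the reactant at its lowest located minimum, by 7.4 kcal/mol. For the third comparison, going from B3LYP-D3(BJ)/def2-SVP to B3LYP/6-31G(d)//B3LYP-D3(BJ)/def2-SVP, in electronic energy in the gas phase, moves the barrier, counted from the reactant at its lowest located minimum, by 0.7 kcal/mol, which counts as about the same.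

That leaves where the step leads. The path has a reaction energy in electronic energy between the minima at the two ends of the path at B3LYP-D3(BJ)/def2-SVP in the gas phase that comes to -46.4 kcal/mol. It also has a reaction energy in electronic energy between the minima at the two ends of the path at ωB97M-V/def2-TZVP//B3LYP-D3(BJ)/def2-SVP in the gas phase that comes to -41.0 kcal/mol. The products show a reaction energy in electronic energy between the separate, relaxed molecules of the two sides at ωB97M-V/def2-TZVP//B3LYP-D3(BJ)/def2-SVP in the gas phase that comes to -38.3 kcal/mol. The blind forecast of -58.0 kcal/mol for the reaction energy in electronic energy between the separate, relaxed molecules of the two sides at ωB97M-V/def2-TZVP//B3LYP-D3(BJ)/def2-SVP in the gas phase came out 19.7 kcal/mol too low.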